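For the step `CC(C)(C)[C@@H:1]1[C:2](C)=[CH:9][O:8]1>>CC(C)(C)/[CH:1]=[C:2](\C)[CH:9]=[O:8]`, how high is the barrier, and how far does that number differ from one level of theory to the next?

O8-C1 breaks, and no bond between separate atoms forms. O8-C9 rises to a double bond, C2-C1 rises to a double bond, and C9-C2 drops to a single bond. On the left, a four-membered ring holds C1, C2, C9 and O8. C1 carries a tert-butyl group and a hydrogen, C2 a methyl group, and C9 a hydrogen. On the right, the ring is gone: an open chain runs from the tert-butyl group through C1 and C2 to C9, and O8 stands at its end as a carbonyl oxygen. The step drawn here, read from left to right, is a four-electron ring opening of a 2H-oxete.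

What does the path from the ring to the saddle point cost, what energy separates the ring from the open chain, and how far do these two answers differ when the level changes? The saddle point and the minima on both sides were optimised at B3LYP-D3(BJ)/def2-SVP, and every other level named here is a single point on those geometries. Energies are given in electronic energy at B3LYP-D3(BJ)/def2-SVP in the gas phase, unless something else is named, and a barrier is counted from the reactant at its lowest located minimum.

For the path to the saddle point, the calculation gives a barrier in electronic energy above the reactant at its lowest located minimum at B3LYP-D3(BJ)/def2-SVP in the gas phase that comes to 25.6 kcal/mol. The step as a whole, ring to open chain, carries a reaction energy in electronic energy between the separate, relaxed molecules of the two sides at B3LYP-D3(BJ)/def2-SVP in the gas phase that comes to -21.5 kcal/mol.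

The dispersion term comes next. At B3LYP-D3(BJ)/def2-SVP, in electronic energy, the D3(BJ) dispersion term moves the barrier, counted from the reactant at its lowest located minimum, by 0.2 kcal/mol, which counts as about the same. With that term left out, the path has a barrier in electronic energy above the reactant at its lowest located minimum at B3LYP/def2-SVP//B3LYP-D3(BJ)/def2-SVP in the gas phase that comes to 25.8 kcal/mol. The whole step then carries a reaction energy in electronic energy between the separate, relaxed molecules of the two sides at B3LYP/def2-SVP//B3LYP-D3(BJ)/def2-SVP in the gas phase that comes to -21.4 kcal/mol.

The next two levels share one basis set, a different one from that of the geometry's own level. For the first of them, the saddle point comes with a barrier in electronic energy above the reactant at its lowest located minimum at M06-2X/6-311+G(d,p)//B3LYP-D3(BJ)/def2-SVP in the gas phase that comes to 31.2 kcal/mol. Going from B3LYP-D3(BJ)/def2-SVP to M06-2X/6-311+G(d,p)//B3LYP-D3(BJ)/def2-SVP, in electronic energy in the gas phase, raises the barrier, counted from the reactant at its lowest located minimum, by 5.6 kcal/mol. The whole step carries a reaction energy in electronic energy between the separate, relaxed molecules of the two sides at M06-2X/6-311+G(d,p)//B3LYP-D3(BJ)/def2-SVP in the gas phase that comes to -18.2 kcal/mol.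

Its partner on that basis set yields a barrier in electronic energy above the reactant at its lowest located minimum at ωB97X-D/6-311+G(d,p)//B3LYP-D3(BJ)/def2-SVP in the gas phase that comes to 28.0 kcal/mol. Going from B3LYP-D3(BJ)/def2-SVP to ωB97X-D/6-311+G(d,p)//B3LYP-D3(BJ)/def2-SVP, in electronic energy in the gas phase, raises the barrier, counted from the reactant at its lowest located minimum, by 2.4 kcal/mol. Ring and open chain are separated by a reaction energy in electronic energy between the separate, relaxed molecules of the two sides at ωB97X-D/6-311+G(d,p)//B3LYP-D3(BJ)/def2-SVP in the gas phase that comes to -19.6 kcal/mol.

One level remains, with a basis set of its own, and for the saddle point it yields a barrier in electronic energy above the reactant at its lowest located minimum at ωB97M-V/def2-TZVP//B3LYP-D3(BJ)/def2-SVP in the gas phase that comes to 28.6 kcal/mol. Going from B3LYP-D3(BJ)/def2-SVP to ωB97M-V/def2-TZVP//B3LYP-D3(BJ)/def2-SVP, in electronic energy in the gas phase, raises the barrier, counted from the reactant at its lowest located minimum, by 3.1 kcal/mol. For the whole step, the last single points give a reaction energy in electronic energy between the separate, relaxed molecules of the two sides at ωB97M-V/def2-TZVP//B3LYP-D3(BJ)/def2-SVP in the gas phase that comes to -18.1 kcal/mol.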